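The acetyl member: `CC(=O)[CH:1]=[N+:3]=[N-:5].C[C:4](C)=[CH2:8]>>CC(=O)[C@H:1]1[N:3]=[N:5][CH2:8][C:4]1(C)C`

The methyl member: `C[CH:1]=[N+:3]=[N-:5].C[C:4](C)=[CH2:8]>>C[C@@H:1]1[N:3]=[N:5][CH2:8][C:4]1(C)C`

Each of the two reactions drawn here, read from left to right, is a 1,3-dipolar cycloaddition of a diazo compound to an alkene.

One change between the two structures: the group on C1 is an acetyl group in the acetyl member and a methyl group in the methyl member. It sits directly on C1, an atom that gains a bond. In each member the first molecule is a diazo compound built on the chain C1, N3, N5. C1 carries one hydrogen plus the changed group and is double-bonded to N3. N3 has the formal positive charge and is also double-bonded to N5, which has the formal negative charge. The partner in both members is the same alkene: C4 carries two methyl groups and is double-bonded to C8, a methylene end. Two bonds form, C1-C4 and N5-C8, tying both ends of the diazo chain to the alkene carbons. No bond breaks outright: C1-N3 drops to a single bond and C4-C8 drops to a single bond. The products are five-membered rings running through C1, N3, N5, C8 and C4, with N3 and N5 joined by a double bond. In each ring C1 holds a hydrogen and the acetyl or methyl group, C4 holds its two methyl groups, and C8 is a ring methylene.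

The barriers are given in electronic energy, in the gas phase; the geometries come from B3LYP-D3(BJ)/def2-SVP for both levels; two barriers that lie 1.0 kcal/mol or less apart count as too close to call; the two barriers have the same kind of zero: the separated molecules.

At B3LYP/def2-SVP one finds a barrier of 26.6 kcal/mol for the acetyl member and of 22.8 kcal/mol for the methyl member; the gap is 3.8 kcal/mol, and the lower barrier is the methyl member's.

At B3LYP-D3(BJ)/def2-SVP the calculation gives 17.6 kcal/mol for the acetyl member and 14.9 kcal/mol for the methyl member; the methyl member's is the lower by 2.7 kcal/mol.

Between B3LYP/def2-SVP and B3LYP-D3(BJ)/def2-SVP the two barriers move by -9.0 kcal/mol (the acetyl member) and -7.9 kcal/mol (the methyl member); taken as the methyl member's barrier less the acetyl member's, the gap is -3.8 kcal/mol at B3LYP/def2-SVP and -2.7 kcal/mol at B3LYP-D3(BJ)/def2-SVP, a move of 1.1 kcal/mol.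

Over 122 counted pairs, made of 139 reactions of this class, a barrier's move has a median size of 7.0 kcal/mol, a gap's move one of 0.5 kcal/mol, and eight of ten gaps move by no more than 1.1 kcal/mol; of the 102 pairs whose gap is called at B3LYP/def2-SVP, the order at B3LYP-D3(BJ)/def2-SVP is the same in 97, the reverse in none and too close to call in 5; this pair is among those counted.

Should a further pair of this class come up, the estimate of the gap at B3LYP-D3(BJ)/def2-SVP is the gap at B3LYP/def2-SVP, to within 1.1 kcal/mol in eight cases of ten; the barriers themselves move at least twice as far: 7.0 kcal/mol in the median against 0.5 kcal/mol; none of these numbers says how accurate either level is.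

With 1.1 kcal/mol, the move of this pair's gap lies within the allowance of 1.1 kcal/mol; the order of the two holds, with the methyl member the lower at B3LYP/def2-SVP as at B3LYP-D3(BJ)/def2-SVP.

How often such an estimate holds was counted on some computed cases of the class; for further cases it may hold less often.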